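What can be trusted before any number arrives? Only the drawing, so start there. In `C[C@@:1](Oc1ccccc1)([CH2:3][CH:8]=[CH2:4])[CH:7]=[CH2:2]>>C/[C:1](Oc1ccccc1)=[CH:7]/[CH2:2][CH2:4][CH:8]=[CH2:3]`, C1 carries a methyl group and the oxygen of a phenoxy group. It also carries two carbon arms: an allyl arm through the methylene C3, ending in the double bond C4-C8, and a vinyl arm through C7, ending at the methylene C2. Across the arrow, C4-C2 forms and C3-C1 breaks. C8-C3 rises to a double bond, and C1-C7 rises to a double bond. C4-C8 drops to a single bond, and C7-C2 drops to a single bond. The methyl and phenoxy groups stay on C1 throughout.

The step drawn here, read from left to right, is a Cope rearrangement.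

A careful reader asks next what any energy for this step refers to. The saddle point and the minima on both sides were optimised at B3LYP-D3(BJ)/def2-SVP, and at the saddle point the reacting atoms form a ring of six atoms, in a chair. Every other level named below is a single point on those geometries. What follows is electronic energy at B3LYP-D3(BJ)/def2-SVP in the gas phase, with each barrier counted from the reactant at its lowest located minimum, wherever nothing else is named.

How high is the saddle point, and where does the product lie? The calculation gives a 29.5 kcal/mol barrier above the reactant at its lowest located minimum, in electronic energy at B3LYP-D3(BJ)/def2-SVP in the gas phase. For the overall change it gives a -6.5 kcal/mol reaction energy between the reactant and the product, each at its lowest located minimum, in electronic energy at B3LYP-D3(BJ)/def2-SVP in the gas phase.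

What becomes of these two numbers when the basis set alone changes? The step now carries a 29.7 kcal/mol barrier above the reactant at its lowest located minimum, in electronic energy at B3LYP-D3(BJ)/def2-TZVP//B3LYP-D3(BJ)/def2-SVP in the gas phase. The product comes with a -6.3 kcal/mol reaction energy between the reactant and the product, each at its lowest located minimum, in electronic energy at B3LYP-D3(BJ)/def2-TZVP//B3LYP-D3(BJ)/def2-SVP in the gas phase. With B3LYP-D3(BJ)/def2-SVP as the reference, B3LYP-D3(BJ)/def2-TZVP//B3LYP-D3(BJ)/def2-SVP moves the barrier, counted from the reactant at its lowest located minimum, by no more than 0.2 kcal/mol, in electronic energy in the gas phase: the two values count as about the same.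

Now take B3LYP/6-31G(d): what does it make of the same geometries? Its answer for the step is a 31.3 kcal/mol barrier above the reactant at its lowest located minimum, in electronic energy at B3LYP/6-31G(d)//B3LYP-D3(BJ)/def2-SVP in the gas phase. Its answer for the overall change is a -7.6 kcal/mol reaction energy between the reactant and the product, each at its lowest located minimum, in electronic energy at B3LYP/6-31G(d)//B3LYP-D3(BJ)/def2-SVP in the gas phase. With B3LYP-D3(BJ)/def2-SVP as the reference, B3LYP/6-31G(d)//B3LYP-D3(BJ)/def2-SVP gives a barrier, counted from the reactant at its lowest located minimum, that is 1.8 kcal/mol higher, in electronic energy in the gas phase.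

Keep that basis set and turn to M06-2X/6-31G(d). How high is the saddle point there? The computed value is a 33.0 kcal/mol barrier above the reactant at its lowest located minimum, in electronic energy at M06-2X/6-31G(d)//B3LYP-D3(BJ)/def2-SVP in the gas phase. Beside it stands a -5.4 kcal/mol reaction energy between the reactant and the product, each at its lowest located minimum, in electronic energy at M06-2X/6-31G(d)//B3LYP-D3(BJ)/def2-SVP in the gas phase. With B3LYP-D3(BJ)/def2-SVP as the reference, M06-2X/6-31G(d)//B3LYP-D3(BJ)/def2-SVP gives a barrier, counted from the reactant at its lowest located minimum, that is 3.5 kcal/mol higher, in electronic energy in the gas phase.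

Two levels remain to be questioned. The first is PBE0-D3(BJ)/def2-TZVP, which brings a 30.3 kcal/mol barrier above the reactant at its lowest located minimum, in electronic energy at PBE0-D3(BJ)/def2-TZVP//B3LYP-D3(BJ)/def2-SVP in the gas phase. The product there comes with a -7.0 kcal/mol reaction energy between the reactant and the product, each at its lowest located minimum, in electronic energy at PBE0-D3(BJ)/def2-TZVP//B3LYP-D3(BJ)/def2-SVP in the gas phase. With B3LYP-D3(BJ)/def2-SVP as the reference, PBE0-D3(BJ)/def2-TZVP//B3LYP-D3(BJ)/def2-SVP moves the barrier, counted from the reactant at its lowest located minimum, by no more than 0.8 kcal/mol, in electronic energy in the gas phase: the two values count as about the same.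

And ωB97X-D/6-311+G(d,p), with a basis set of its own? It brings a 36.0 kcal/mol barrier above the reactant at its lowest located minimum, in electronic energy at ωB97X-D/6-311+G(d,p)//B3LYP-D3(BJ)/def2-SVP in the gas phase. For the product it brings a -5.9 kcal/mol reaction energy between the reactant and the product, each at its lowest located minimum, in electronic energy at ωB97X-D/6-311+G(d,p)//B3LYP-D3(BJ)/def2-SVP in the gas phase. With B3LYP-D3(BJ)/def2-SVP as the reference, ωB97X-D/6-311+G(d,p)//B3LYP-D3(BJ)/def2-SVP gives a barrier, counted from the reactant at its lowest located minimum, that is 6.5 kcal/mol higher, in electronic energy in the gas phase.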